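Which bonds change, and between which labelled atoms, in the step `C/[N:2]=[CH:4]/C.[H]/[N:8]=[CH:7]\N>>C[N:2]1[C@H:7](N)[NH:8][C@H:4]1C`? The reactants `C/[N:2]=[CH:4]/C` and `[H]/[N:8]=[CH:7]\N` each hold one carbon-nitrogen double bond: N2 and C4 in the one, N8 and C7 in the other. Three groups other than hydrogen sit on these four atoms: a methyl group on N2, a methyl group on C4 and an amino group on C7. C4 and C7 each also bear one hydrogen, and N8 bears one hydrogen and no other group. Its class: steps of two public data sets, computed anew, in which bonds between the same elements form, break and change their order in the same pattern.

The two molecules join end to end, the carbon of each double bond meeting the nitrogen of the other. C4 meets N8, so C4-N8 forms as a new bond. C7 meets N2, so N2-C7 forms as a new bond. In the same step, C4-N2 drops to a single bond and C7-N8 drops to a single bond. Two bonds form and none breaks, and no atom or group passes from one molecule to the other. The amino nitrogen has no part in any of these changes, and all the species are drawn without formal charges. At the saddle point, the reacting atoms form a ring of four atoms. The product holds a saturated four-membered ring in which nitrogen and carbon alternate, running from N2 through C4 and N8 to C7. In it, N2 keeps its methyl group and N8 its hydrogen, C4 bears a methyl group and a hydrogen, and C7 bears an amino group and a hydrogen.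

On geometries from B3LYP-D3(BJ)/def2-SVP throughout: electronic energies in the gas phase, with barriers from the separated molecules. This step's barrier reads 46.0 kcal/mol at B3LYP/def2-SVP and 40.2 kcal/mol at B3LYP-D3(BJ)/def2-SVP, a move by -5.8 kcal/mol. The class's own record, 31 steps computed alike: a median move of -6.5 kcal/mol, eight of ten from -6.9 kcal/mol to -5.5 kcal/mol: this step lies inside that span. Add the class's median to a barrier at B3LYP/def2-SVP: in eight of ten or more of these steps the sum lay within 1.0 kcal/mol of the barrier at B3LYP-D3(BJ)/def2-SVP; on a next step of the class allow for as much. On this step itself 46.0 kcal/mol with the median added gives 39.5 kcal/mol, 0.7 kcal/mol from the 40.2 kcal/mol at B3LYP-D3(BJ)/def2-SVP: within that allowance; taken as it is, the barrier at B3LYP/def2-SVP misses that at B3LYP-D3(BJ)/def2-SVP by 5.8 kcal/mol; this step is itself among the 31 steps counted.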